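`C([CH:3]=[O:1])[CH2:5][CH2:4][OH:8]`

Which bonds have to be made and broken, among C5-C3, O1-H8, C4-C5 and O8-H8, in `C([CH:3]=[O:1])[CH2:5][CH2:4][OH:8]>>[O:8]=[CH2:4].C1[CH:3]([OH:1])[CH2:5]1`?

What changes in this step is this: a carbon-carbon bond forms, a hydrogen-oxygen bond forms, a carbon-carbon bond breaks, a hydrogen-oxygen bond breaks, a carbon-oxygen single bond becomes a double bond and a carbon-oxygen double bond becomes a single bond; the class of this step holds steps that start from one molecule, taken from two public data sets and computed anew, that share one pattern of such changes with it. For the class it counts which bonds change and which of them share an atom, nothing else in the molecule; no member has more than 10 non-hydrogen atoms.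

What is the starting molecule? It is one open chain of four carbons with an aldehyde group at one end and a hydroxyl group at the other. C3 is the aldehyde carbon, bearing one hydrogen and a double bond to O1. An unlabelled methylene joins C3 to C5, C5 is a methylene bonded to the methylene C4, and C4 carries the hydroxyl oxygen O8, with H8 on it.

How do the labelled bonds change? C4-C5 breaks and C5-C3 forms, joining C5 to the aldehyde carbon. O8-H8 breaks and O1-H8 forms, with the former H8 now on O1. C4-O8 rises to a double bond, and C3-O1 drops to a single bond.

What comes out? Two molecules do. C4 and O8 make up formaldehyde. C3, C5 and the unlabelled methylene close a three-membered carbon ring, cyclopropanol, in which C3 bears the hydroxyl oxygen O1 and one hydrogen.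

What shape do the reacting atoms take at the saddle point? C3, O1, H8, O8, C4 and C5 form a ring of six atoms there.

The two barriers told here count from the minimum at the reactant end of the path; in this class one molecule passes through the saddle point; all at B3LYP-D3(BJ)/def2-SVP in the gas phase, the geometries and harmonic frequencies too. Zero-point energy is what a molecule's vibrations keep at absolute zero; a barrier takes in its change from starting point to saddle point. For this step the calculation gives 62.8 kcal/mol in electronic energy and 58.7 kcal/mol with zero-point energy: its correction is -4.1 kcal/mol. Over 162 counted steps of the class: a median correction of -3.3 kcal/mol, -4.6 kcal/mol to -2.2 kcal/mol for four in five; this step's correction lies inside that range. With 3.3 kcal/mol taken off, the electronic barrier met the barrier with zero-point energy within 1.3 kcal/mol in at least four of five counted steps; the same serves for a further step of the class. The rule's answer for this step is 59.5 kcal/mol, the calculated barrier 58.7 kcal/mol; they part by 0.8 kcal/mol: inside the margin.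

How often such an estimate holds was counted on some computed cases of the class; for further cases it may hold less often.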